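What the drawing gives: `O=C1CC[N+:9](=[CH2:5])[N-:1]1.CNC(=O)[CH:6]=[CH2:8]>>CNC(=O)[C@H:6]1[CH2:5][N:9]2CCC(=O)[N:1]2[CH2:8]1`. The alkene `[CH2:8]=[CH:6]C(=O)NC` has its methylcarbamoyl group on C6, one of the atoms where a new bond forms. In the methyl member the alkene is `[CH2:8]=[CH:6]C`, with a methyl group on that very atom. C8, the other alkene carbon, bears only hydrogens in both. The dipole `[CH2:5]=[N+:9]1CCC(=O)[N-:1]1` serves both members and is a five-membered ring. Its methylene end C5 sits on N9, and the negatively charged N1 sits next to the ring carbonyl. Two bonds must form, C5-C6 and N1-C8, and a new ring closes. So the one change stands directly on a reacting atom.

The forecaster reasoned that this dipole should react most readily with an electron-poor alkene. It thought the amide carbonyl would lower the alkene's empty orbital and place the electrophilic carbon at C8 for N1 to attack. The forecaster thought the methyl group would make a poor partner of the alkene. The forecaster reasoned that a secondary amide would be a weaker activating group than an ester or a nitrile, and that this should limit the gap between the two members. It expected the methylcarbamoyl member to have the lower barrier.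

The level is ωB97M-V/def2-TZVP//B3LYP-D3(BJ)/def2-SVP in the gas phase, the energies are given in electronic energy and a barrier is counted from the separated molecules, unless something else is named. For the computed barriers, the blind forecast that the methylcarbamoyl member would have the lower barrier holds: the barrier in electronic energy above the separated molecules at ωB97M-V/def2-TZVP//B3LYP-D3(BJ)/def2-SVP in the gas phase for the methyl member, 12.6 kcal/mol, is higher than that for the methylcarbamoyl member, 3.5 kcal/mol. The blind forecast of 4.0 kcal/mol for the gap by which the methylcarbamoyl member would lie below the other, both barriers taken in electronic energy above the separated molecules at ωB97M-V/def2-TZVP//B3LYP-D3(BJ)/def2-SVP in the gas phase, came out 5.1 kcal/mol too small. In the calculation, the barrier in electronic energy above the separated molecules at ωB97M-V/def2-TZVP//B3LYP-D3(BJ)/def2-SVP in the gas phase of the methylcarbamoyl member lies 9.1 kcal/mol below that of the methyl member.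

Now the two transition states. The methylcarbamoyl member's is endo, with the carbonyl of the methylcarbamoyl group s-cis to the reacting C6-C8 double bond, and the methyl member's is endo. The bond orders are of Wiberg's kind, in the IAO basis, at B3LYP-D3(BJ)/def2-SVP. C6 holds the varied group. The next bond to ask about is C5-C6, the new bond on that atom. Here the share of its change in bond order that C5-C6 has made at the transition state of the methyl member, 41%, is larger than that at the transition state of the methylcarbamoyl member, 34%. Then comes N1-C8 at the other alkene carbon, where the share of its change in bond order that N1-C8 has made at the transition state of the methyl member, 31%, is smaller than that at the transition state of the methylcarbamoyl member, 40%. For the pair, the mean share of their change in bond order that the two forming bonds have made at the transition state of the methyl member, 36%, and that at the transition state of the methylcarbamoyl member, 37%, are about the same. On how evenly they change, the synchronicity at the transition state of the methyl member, 0.87, is smaller than that at the transition state of the methylcarbamoyl member, 0.93. The transition state is early in both members. At the product end of the step, the reaction energy in electronic energy between the separate, relaxed molecules of the two sides at ωB97M-V/def2-TZVP//B3LYP-D3(BJ)/def2-SVP in the gas phase for the methyl member, -44.5 kcal/mol, is higher than that for the methylcarbamoyl member, -46.0 kcal/mol. One more pair of barriers: the barrier in electronic energy above the separated molecules at B3LYP-D3(BJ)/def2-SVP in the gas phase for the methylcarbamoyl member, -1.5 kcal/mol, is lower than that for the methyl member, 7.9 kcal/mol.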